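Look first at what the two paths share, and that is everything on the left of the arrow. You start from the ring molecule `C[C:2]1=[N+:7]([O-:9])CCC1` and the alkyne `c1cc([C:6]#[CH:5])co1`. Read the ring molecule atom by atom. It is a five-membered ring in which C2 carries a methyl group and a double bond to N7. N7 has a positive formal charge and carries O9, which has a negative formal charge. Now the alkyne: C5 and C6 are joined by a triple bond, C5 carries a hydrogen, and C6 carries the furan ring.

What must happen on either path? C2 and O9 each take up one new bond, and the partners for those bonds are C5 and C6. Two bonds form, C2-N7 drops to a single bond, and the triple bond between C5 and C6 becomes a double bond. At the transition state of either path the reacting atoms form a ring of five atoms: C2, N7, O9, C5 and C6.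

Where, then, is the fork? It lies in which alkyne carbon goes to which end. On the substituted carbon at carbon path, C2-C6 and O9-C5 form, and the carbon with the furan ring ends up bonded to C2: `C[C:2]1=[N+:7]([O-:9])CCC1.c1cc([C:6]#[CH:5])co1>>C[C@:2]12CCC[N:7]1[O:9][CH:5]=[C:6]2c1ccoc1`. On the substituted carbon at oxygen path, C2-C5 and O9-C6 form, and the carbon with the furan ring ends up bonded to O9: `C[C:2]1=[N+:7]([O-:9])CCC1.c1cc([C:6]#[CH:5])co1>>C[C@@:2]12CCC[N:7]1[O:9][C:6](c1ccoc1)=[CH:5]2`.

That leaves three questions open. How far have the new bonds come at each transition state? How high is each barrier? And what separates the two products?

You need a scale for the first question: the bond orders are of Wiberg's kind, in the IAO basis, at B3LYP-D3(BJ)/def2-SVP. Take the substituted carbon at carbon path and look at its two new bonds. C2-C6 stands at 27% of its change in bond order at the transition state of the substituted carbon at carbon path, and O9-C5 stands at 39% of its change in bond order. Now exchange C5 and C6 and ask the same of the substituted carbon at oxygen path. C2-C5 stands at 37% of its change in bond order at the transition state of the substituted carbon at oxygen path, and O9-C6 stands at 28% of its change in bond order. Where do these structures stand along the way from the starting molecules to the products? The transition state is early in both paths. And if you set the two paths side by side, the two paths are about the same in the mean share of their change in bond order that the two forming bonds have made and the synchronicity, all at the transition state.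

On to the energies, with one convention for all of them: unless something else is named, an energy here is an electronic energy at ωB97M-V/def2-TZVP on geometries from B3LYP-D3(BJ)/def2-SVP in the gas phase and a barrier is counted from the separated molecules. Both paths start from the same zero, the two separated molecules. How high are the two barriers? In the calculation, the barrier in electronic energy above the separated molecules at ωB97M-V/def2-TZVP//B3LYP-D3(BJ)/def2-SVP in the gas phase on the substituted carbon at oxygen path, 12.5 kcal/mol, and that on the substituted carbon at carbon path, 13.2 kcal/mol, are about the same. What is the gap between them? The barrier in electronic energy above the separated molecules at ωB97M-V/def2-TZVP//B3LYP-D3(BJ)/def2-SVP in the gas phase of the substituted carbon at carbon path and that of the substituted carbon at oxygen path lie 0.7 kcal/mol apart, which counts as about the same. Can you name a path from that? The substituted carbon at oxygen path and the substituted carbon at carbon path lie too close to name a winner.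

Now the far side of the arrow. The products are `C[C@:2]12CCC[N:7]1[O:9][CH:5]=[C:6]2c1ccoc1` and `C[C@:2]12[CH:5]=[C:6](c3ccoc3)[O:9][N:7]1CCC2`. Each has the new five-membered ring fused to the old one through C2 and N7. They differ in the place of the furan ring, which stands on the carbon bonded to C2 in one and on the carbon bonded to O9 in the other. How do the two reaction energies compare? Computed from the relaxed molecules, the reaction energy in electronic energy between the separate, relaxed molecules of the two sides at ωB97M-V/def2-TZVP//B3LYP-D3(BJ)/def2-SVP in the gas phase on the substituted carbon at oxygen path, -48.6 kcal/mol, is lower than that on the substituted carbon at carbon path, -46.8 kcal/mol.

One comparison remains, for the same two transition states, with the energies taken from the method that supplied the geometries: the barrier in electronic energy above the separated molecules at B3LYP-D3(BJ)/def2-SVP in the gas phase on the substituted carbon at carbon path, 8.8 kcal/mol, is higher than that on the substituted carbon at oxygen path, 7.6 kcal/mol.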